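In `COC(OC)[C:5]1=[CH:8][CH2:9][CH:6]=[CH:10][CH2:4]1>>COC(OC)[c:5]1[cH:8][cH:9][cH:6][cH:10][cH:4]1.[H][H]`, what does it take to make H9-H4 and to break H9-C9 and C4-H4?

The step drawn here, read from left to right, is a loss of dihydrogen from a cyclohexa-1,4-diene to an arene.

The reactant `COC(OC)[C:5]1=[CH:8][CH2:9][CH:6]=[CH:10][CH2:4]1` is built on a six-membered ring of carbon atoms, and the product side holds the arene `COC(OC)[c:5]1[cH:8][cH:9][cH:6][cH:10][cH:4]1` and dihydrogen, `[H][H]`. H9 sits on C9 and H4 on C4. These two carbons stand opposite each other in the ring, and each bears two hydrogens as drawn, one of which departs. The ring neighbours of C9 are C8 and C6, and each of these bears one hydrogen. The ring neighbours of C4 are C10, which bears one hydrogen, and C5, which bears none. C5 carries the dimethoxymethyl group, a carbon with one hydrogen and two methoxy groups. In the diene, C8-C5 and C10-C6 are drawn double, while C9-C8, C9-C6, C5-C4 and C4-C10 are drawn single. In the arene, those six ring bonds are drawn alike.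

Every barrier here is an electronic energy at B3LYP-D3(BJ)/def2-SVP; each barrier stands above the reactant at its lowest located minimum; a solvent model enters by single points alone, on the geometries optimised in the gas phase. For this step a barrier of 46.3 kcal/mol in a conductor-like polarizable continuum model of acetonitrile stands beside one of 46.6 kcal/mol in the SMD (solvation model based on density) continuum model of acetonitrile: the change of model shifts the barrier by +0.3 kcal/mol. Across the 117 steps counted in this class, the shifts centre on a median of +0.3 kcal/mol, with eight of ten inside +0.2 kcal/mol to +0.3 kcal/mol; this step is one of the counted; it lies at the upper edge of that span. Should a further step of the class come up, the class's rule gives that step's barrier in the SMD model of acetonitrile as the one in the conductor-like model of acetonitrile plus 0.3 kcal/mol, the margin being 0.1 kcal/mol, the farthest that the span runs from its median; no error of a continuum model is in that margin, only the spread of the shift. Put to this step, the rule gives 46.3 kcal/mol plus 0.3 kcal/mol, or 46.6 kcal/mol: to the tenth the barrier computed in the SMD model of acetonitrile; the barrier in the conductor-like model of acetonitrile, left as it is, lies 0.3 kcal/mol from the value computed in the SMD model of acetonitrile.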